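`C[C:3](=[O:9])/[CH:1]=[CH:2]\[O:6][C:5](=O)C1CCCC1>>C/[C:3]([O:9][C:5](=O)C1CCCC1)=[CH:1]/[CH:2]=[O:6]`

`C[C:3](=[O:9])/[CH:1]=[CH:2]\[O:6][CH:5]=O>>C/[C:3]([O:9][CH:5]=O)=[CH:1]/[CH:2]=[O:6]`

One class holds both reactions shown: taken from left to right as drawn, either one is a 1,5-shift of an acyl group between the two oxygens of an enol ester of a 1,3-dicarbonyl compound.

Common to the cyclopentyl member and the hydrogen member: the labelled chain O9, C3, C1, C2, O6, a methyl group on C3, and an acyl carbon C5 that carries a doubly bonded oxygen. Left-hand side, in each: a ketone at C3, with O9 on it, and an enol ester, with C1 and C2 joined by the double bond and O6 on C2 carrying C5. Right-hand side, in each: an aldehyde at C2, with O6 on it, and an enol ester at the other end of the chain, with C3 and C1 joined by the double bond and O9 on C3 carrying C5. Bond changes, the same for both reactions: O9-C5 forms and O6-C5 breaks. C3-C1 rises to a double bond, C2-O6 rises to a double bond, O9-C3 drops to a single bond, C1-C2 drops to a single bond. The one group that differs stands on C5: a cyclopentyl ring, bonded through one ring carbon, in the cyclopentyl member, and a hydrogen atom in the hydrogen member. On both sides of each reaction that group is directly on C5, an atom whose bonds change, one bond away from O6 on the left-hand side and from O9 on the right-hand side.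

Only the level changes; the reaction energies stay electronic and in the gas phase; the same structures, those optimised at B3LYP-D3(BJ)/def2-SVP, are used at both levels; either member's reaction energy is a difference between the reactant and the product, each at its lowest located minimum: right-hand side less left-hand side; two reaction energies within 1.0 kcal/mol of each other are too close to call; otherwise the more negative one is named as the lower.

For the reaction energy at B3LYP/def2-SVP the calculation returns 4.2 kcal/mol for the cyclopentyl member and 2.9 kcal/mol for the hydrogen member, so that the hydrogen member lies 1.3 kcal/mol lower.

At B3LYP-D3(BJ)/def2-SVP the cyclopentyl member shows a reaction energy of 3.0 kcal/mol, the hydrogen member one of 2.7 kcal/mol; neither is named as the lower, since 0.3 kcal/mol is too close to call.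

The hydrogen member's reaction energy less the cyclopentyl member's equals the energy of an exchange on paper, in which the hydrogen member's reaction runs forwards and the cyclopentyl member's backwards.

Between B3LYP/def2-SVP and B3LYP-D3(BJ)/def2-SVP the shifts in reaction energy are -1.2 kcal/mol for the cyclopentyl member, -0.2 kcal/mol for the hydrogen member; that takes the difference from -1.3 kcal/mol to -0.3 kcal/mol: a change of 1.0 kcal/mol.

Within the class (311 counted pairs from 235 reactions), 0.3 kcal/mol is the median size of a difference's change, 0.6 kcal/mol that of a reaction energy's shift; in eight pairs out of ten the change is 1.0 kcal/mol or less; ranking is possible at B3LYP/def2-SVP for 104 pairs: at B3LYP-D3(BJ)/def2-SVP the ranking comes out the same in 61, opposite in 2, too close to call in 41; that count includes this pair.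

If the pair is a new one of this class, estimate the difference at B3LYP-D3(BJ)/def2-SVP by the one at B3LYP/def2-SVP; eight times out of ten the two lie within 1.0 kcal/mol; of the 104 ranked pairs the ranking survives in 61; single reaction energies are shifted at least twice as much, 0.6 kcal/mol against 0.3 kcal/mol in the median; what is measured is the change of level, not the error of either level.

In this pair the difference changes by 1.0 kcal/mol, within the rule's 1.0 kcal/mol; the hydrogen member lies lower at B3LYP/def2-SVP, while at B3LYP-D3(BJ)/def2-SVP no lower member can be named.

How often such an estimate holds was counted on some computed cases of the class; for further cases it may hold less often.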